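Two carbonyl groups sit on the same alkene carbon in `C=[C:9]([C:5](=O)[OH:8])[C:6](C)=O>>C[C:6](=O)[OH:8].C=[C:9]=[C:5]=O`: C9 carries the carboxylic acid carbon C5, the ketone carbon C6 and a methylene end. The bonds that change in this step: a carbon-oxygen bond forms, a carbon-carbon bond breaks, a carbon-oxygen bond breaks and a carbon-carbon single bond becomes a double bond; the members of its class, steps that start from one molecule, drawn from two public data sets and recomputed here, share this pattern. For the class it counts which bonds change and which of them share an atom, nothing else in the molecule; no member has more than 10 non-hydrogen atoms. In the reactant, C5 bears a carbonyl oxygen and the hydroxyl group through O8, and C6 bears a methyl group and its own carbonyl oxygen. The chain from O8 to C6 runs through C5 and C9, and no bond joins O8 to C6 as drawn. The hydroxyl oxygen O8 is the atom that changes partner: C5-O8 breaks and the new bond C6-O8 forms. C6-C9 breaks in the same step, which divides the molecule into two fragments. At the saddle point the reacting atoms C5, C9, C6 and O8 form a ring of four atoms. One fragment is acetic acid, in which C6 now bears the hydroxyl group on O8 in place of C9. The other is propadienone, where C5-C9 rises to a double bond, so C9 has double bonds on both sides and C5 now bears C9 and its carbonyl oxygen alone. Counted from the minimum at the reactant end of the path: electronic energies, gas phase, geometries from B3LYP-D3(BJ)/def2-SVP throughout. From M06-2X/def2-TZVP to ωB97M-V/def2-TZVP this step's barrier goes from 67.5 kcal/mol to 66.1 kcal/mol: by -1.4 kcal/mol. Of its class 343 steps are computed alike: for them that move has a median of -2.2 kcal/mol, and eight of ten lie between -3.1 kcal/mol and -0.5 kcal/mol: this step lies inside that span. The barrier at M06-2X/def2-TZVP with the class's median added came within 1.7 kcal/mol of the barrier at ωB97M-V/def2-TZVP in eight of ten or more of these steps: allow for as much on a next step of the class. Taken as it is, this step's barrier at M06-2X/def2-TZVP misses the one at ωB97M-V/def2-TZVP by 1.4 kcal/mol; adding the median gives 65.3 kcal/mol and leaves 0.8 kcal/mol: within the allowance. This step belongs to the 343 steps counted.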